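Bonds to make and break in `C=[C:4]1O[CH:8]1/[C:1](C)=[N:3]/C>>C=[C:4]1O[CH:8]=[C:1](C)[N:3]1C`: N3-C4 has to be made, and C4-C8 has to be broken. A carbon-nitrogen bond forms, a carbon-carbon bond breaks, a carbon-carbon single bond becomes a double bond and a carbon-nitrogen double bond becomes a single bond: this step and the other members of its class, steps that start from one molecule, taken from a public data set and computed anew, share this pattern of bonds. Membership goes by the changing bonds and by which of them share an atom, not by what else the molecule bears; the largest member has 10 non-hydrogen atoms.

Note to self, starting with the reactant: one molecule, built on a three-membered ring of C4, C8 and an oxygen atom. C4 carries an exocyclic methylene group on a double bond. C8 carries one hydrogen and the side chain that starts at C1. C1 carries a methyl group and is double-bonded to N3, which has a methyl group of its own. In the step, N3-C4 forms and C4-C8 breaks, so C4 exchanges its bond to C8 for a bond to N3. In the same step, C1-C8 rises to a double bond and N3-C1 drops to a single bond. At the saddle point the reacting atoms C1, N3, C4 and C8 form a ring of four atoms. The product has a five-membered ring containing N3, C4, the oxygen, C8 and C1. In that ring, N3 bears three single bonds, to C1, C4 and its methyl group, while C4 bears N3, the oxygen and the methylene group. C8 bears the oxygen and its hydrogen, and is double-bonded to C1, which also bears N3 and its methyl group.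

In this class one molecule passes through the saddle point; its barriers here are measured from the minimum at the reactant end of the path, at B3LYP-D3(BJ)/def2-SVP, gas phase, on that level's own geometries and harmonic frequencies. The zero-point energy is the vibrational energy left at absolute zero; the saddle point's share less the starting point's is added to the electronic barrier. With zero-point energy the barrier of this step reads 49.6 kcal/mol, in electronic energy 51.4 kcal/mol: they differ by the correction, -1.8 kcal/mol. 281 steps of the class are counted: their median correction is -2.1 kcal/mol, and four of five run from -3.2 kcal/mol to -1.4 kcal/mol; this step's correction lies inside that range. The rule to carry over: electronic barrier less 2.1 kcal/mol gives the barrier with zero-point energy, within 1.1 kcal/mol for at least four in five counted steps. Tried on this step: 51.4 kcal/mol with 2.1 kcal/mol taken off comes to 49.3 kcal/mol; the calculation gives 49.6 kcal/mol: 0.3 kcal/mol off, inside the margin.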